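First thought of the forecaster on seeing `c1(ccc(OC)cc1)-c1[nH]nc(C(N(CC[OH:8])C)=O)c1.Cn1cc[n+:9]([C:2](=O)C)c1.C([O-:5])(C)=O>>c1(-c2ccc(OC)cc2)[nH]nc(c1)C(=O)N(CC[O:8][C:2](C)=O)C.CC([OH:5])=O.n1(C)c[n:9]cc1`: the acetyl carbon should be very electrophilic. The forecaster had the structures, the changing bonds, the method and what was asked, and no number. In kind, the step is an acyl transfer from an acyl imidazolium ion to an alcohol, with a carboxylate taking the proton.

I read the drawing myself before I go on. C2 is the carbonyl carbon of the acetyl group, and it is bonded to N9 of the ring. The ring carries the positive formal charge. O8 is the hydroxyl oxygen at the end of the side chain, and H8 sits on it. O5 is an oxygen of the acetate, which carries the negative formal charge. O8-C2 forms and H8-O5 forms. C2-N9 breaks and O8-H8 breaks. On the right of the arrow every species is neutral.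

Now I follow the forecast. The forecaster reasoned that the positive ring makes N9 an excellent leaving group. That alone should favour a low barrier. Two things should oppose it. The forecaster judged the alcohol a weak nucleophile until deprotonated. It reasoned that acetate is a much weaker base than an alkoxide. Proton transfer should then become favourable only once O8 is substantially bonded to the carbonyl carbon. The ion pair in the gas phase would also have to reorganise and give up some electrostatic stabilisation. The forecaster concluded that these should hold the barrier above what the carbon alone would give.

The transition state comes next in that reasoning. The forecaster pictured it as early to intermediate for carbon-oxygen bonding. O8-C2 should be a long bond there. The forecaster reasoned that O8 should gain nucleophilicity only with the loss of its proton. The proton transfer should therefore be well along. It thought that developing oxonium character on O8 would make H8 very acidic. H8 should sit between the two oxygens and closer to O5.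

That is the forecast. I turn to the energies.

The origin of energies and structures is a neural network potential named OrbMol v2. The potential aims to copy ωB97M-V/def2-TZVPD. A small network trained on related steps at the potential's target DFT level corrected the electronic energies.

Counting starts at the reactant-side minimum, with gas-phase electronic energy; in that minimum the molecules form one complex.

I take the overall balance. The step has a -26.4 kcal/mol reaction energy, between the minima at either end, with the products still together as one complex. Now the climb. I write it down as a barrier of 5.3 kcal/mol. The blind forecast of 12.0 kcal/mol for the barrier turned out 6.7 kcal/mol too high. The barrier starts from a single conformer and arrangement of the partners, and a lower one may exist.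

Now the bonds that break, C2-N9 and O8-H8. I look at the reactant picture. It has C2-N9 measuring 1.47 Å at the path's reactant end and an O8-H8 distance of 1.00 Å at the reactant end of the path. I set the saddle point beside it. The computed structure shows C2-N9 at 1.52 Å at the saddle and an O8-H8 distance of 1.22 Å at the saddle.

Lengths alone leave me short of a full picture, so I add bonding. The Wiberg bond orders stem from GFN2-xTB. For the breaking pair I note a bond order of 0.81 for C2-N9 in the transition structure and a bond order of 0.39 for O8-H8. For the forming pair I note a bond order of 0.35 for O8-C2 and a bond order of 0.44 for H8-O5.

On to the carbon-oxygen contact. The ester in the product has O8-C2 of length 1.36 Å in the path's last minimum. The saddle point has an O8-C2 length of 1.93 Å. The forecast of 1.72 Å for O8-C2 turned out 0.21 Å too short.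

Then the proton on the acetate side. The acid in the product has H8-O5 at 0.98 Å at the path's product end. The computed saddle point has H8-O5 at 1.19 Å at the transition state. The forecast of 1.15 Å for H8-O5 came out 0.04 Å too short. Zero-point energy is missing from the electronic energies, while a hydrogen moves in this step. At the end of this path the imidazole has left the carbon; a shallow tetrahedral adduct on the way is not ruled out at the reference level.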